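A: Start from the drawn reactant, `C#[C:8]/[C:1]([NH2:9])=[N:6]/N`. C1 carries three groups: the ethynyl carbon C8, the amino nitrogen N9, and the imine nitrogen N6, which itself bears a further amino group.

B: And the product?

A: `C#[C:8][N:6](N)[C-:1]=[NH2+:9]`. There the ethynyl group sits on N6. C1 keeps only N6 and N9 as neighbours, is drawn with a negative formal charge, and N9 with a positive one.

B: So the alkynyl carbon moves from carbon to the adjacent nitrogen. Which bonds does that take?

A: C1-C8 breaks and N6-C8 forms. As drawn, C1-N6 drops to a single bond and C1-N9 rises to a double bond.

B: C8, C1 and N6 are mutually involved. What does the saddle point look like?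

A: At the saddle point those three atoms form a three-membered ring of reacting atoms; C1-N9 lies outside it. The saddle point and the minima on both sides of it were optimised at B3LYP-D3(BJ)/def2-SVP in the gas phase; the other levels are single points on those geometries.

B: Then two questions. How high is the barrier for this shift? And how does the number differ from level to level?

A: The convention comes before any energy: what follows is electronic energy at B3LYP-D3(BJ)/def2-SVP in the gas phase wherever nothing else is named, with each barrier counted from the minimum at the reactant end of the path.

B: Fine. The barriers, then.

A: For the ethynyl shift, on the geometries optimised at B3LYP-D3(BJ)/def2-SVP, the saddle point's and those of the minima on both sides, the barrier in electronic energy above the minimum at the reactant end of the path in the gas phase comes to 73.2 kcal/mol at B3LYP-D3(BJ)/def2-SVP, 75.1 kcal/mol at M06-2X/def2-TZVP and 76.3 kcal/mol at ωB97M-V/def2-TZVP.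

B: And the energy between the two minima?

A: At the geometry's own level the calculation finds a reaction energy of 33.7 kcal/mol in electronic energy between the minima at the two ends of the path at B3LYP-D3(BJ)/def2-SVP in the gas phase. The next level yields a reaction energy of 33.4 kcal/mol in electronic energy between the minima at the two ends of the path at M06-2X/def2-TZVP//B3LYP-D3(BJ)/def2-SVP in the gas phase. The third has a reaction energy of 33.0 kcal/mol in electronic energy between the minima at the two ends of the path at ωB97M-V/def2-TZVP//B3LYP-D3(BJ)/def2-SVP in the gas phase.

B: Now the barrier's shifts against the geometry's own level, in the same order.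

A: Going from B3LYP-D3(BJ)/def2-SVP to M06-2X/def2-TZVP//B3LYP-D3(BJ)/def2-SVP, in electronic energy in the gas phase, raises the barrier, counted from the minimum at the reactant end of the path, by 1.9 kcal/mol.

B: And the last level?

A: Going from B3LYP-D3(BJ)/def2-SVP to ωB97M-V/def2-TZVP//B3LYP-D3(BJ)/def2-SVP, in electronic energy in the gas phase, raises the barrier, counted from the minimum at the reactant end of the path, by 3.1 kcal/mol.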